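The forecaster had the drawn structures, the list of bonds that change, and the method to be used. It had no length, no bond order and no energy from the calculation.

What do the structures show? The reactant is `C=[C:9]([C:6](N)=O)/[C:8](N)=[CH:2]\C` and the product is `C=[C:9]=[C:8](N)[C@@H:2](C)[C:6](N)=O`. The carboxamide carbon C6 sits on C9, which also carries a terminal methylene group. C9 is joined to C8, which bears an amino group, and C8 is doubly bonded to C2, which bears a methyl group. In the step, C6-C2 forms and C6-C9 breaks. C8-C9 rises to a double bond, C8-C2 drops to a single bond, and C2 ends with four single bonds. At the saddle point the reacting atoms C6, C9, C8 and C2 form a ring of four atoms.

How did the forecaster get from this to a barrier? The forecaster reasoned that the migrating carbon would have to bridge C9 and C2 at once. It expected that such a shift across three carbons would have no easy one-step route. The forecaster thought that the amide carbonyl could lend little help in the bridging arrangement. It reasoned that the amino group on C8 and the nature of the migrating group should take something off the cost, but it expected the penalty of the topology to remain.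

What geometry did that imply? The forecaster pictured both partial bonds to C6 as stretched and weak. It expected the new bond to C2 to be the longer of the two. The forecaster judged that the bridging should be roughly even, and it concluded that the transition state would be central.

Now the calculated geometry, starting with the new bond. The optimised saddle point has C6-C2 at 1.68 Å at the transition state, and the same bond ends as C6-C2 at 1.54 Å at the product end of the path. The blind forecast of 2.15 Å for C6-C2 at the transition state came out 0.47 Å too long.

The bond that is given up comes next. It starts as C6-C9 at 1.52 Å at the reactant end of the path, and the saddle point shows C6-C9 at 1.68 Å at the transition state. For this distance, the forecast of 2.08 Å for C6-C9 came out 0.40 Å too long.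

How far has each bond come? A word on terms: by bond order is meant the Wiberg bond order in the IAO basis, by charge the IAO charge. The calculation finds a bond order of 0.75 for C6-C2 at the transition state and a bond order of 0.72 for C6-C9. In terms of progress, C6-C2 stands at 80% of its change in bond order, while C6-C9 stands at 25% of its change in bond order. Over the pair, the two forming and breaking bonds have made 53% of their change in bond order on average. Turning to where the saddle point lies on the path: the blind forecast that the transition state would be central holds: this is a central transition state.

How high is the climb? The convention for energies comes in here: the level is B3LYP-D3(BJ)/def2-SVP in the gas phase and the energies are given in electronic energy, unless something else is named; a barrier is counted from the minimum at the reactant end of the path. The end points are separated by a 17.0 kcal/mol reaction energy in electronic energy between the minima at the two ends of the path at B3LYP-D3(BJ)/def2-SVP in the gas phase. The shift of C6 costs a 70.9 kcal/mol barrier in electronic energy above the minimum at the reactant end of the path at B3LYP-D3(BJ)/def2-SVP in the gas phase. The blind forecast of 43.0 kcal/mol for the barrier in electronic energy above the minimum at the reactant end of the path at B3LYP-D3(BJ)/def2-SVP in the gas phase came out 27.9 kcal/mol too low.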